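`CC(=O)/[CH:1]=[N+:8](/C)[O-:6].CO[CH:5]=[CH2:4]`

Five atoms make up the ring in which everything happens here: C1, N8 and O6 from one molecule, C4 and C5 from the other. The first molecule is `CC(=O)/[CH:1]=[N+:8](/C)[O-:6]`. In it C1 carries an acetyl group and a hydrogen and is drawn with a double bond to N8; N8 carries a methyl group and a formal positive charge, and O6 on N8 carries the formal negative charge. The second molecule is `CO[CH:5]=[CH2:4]`, a vinyl ether in which C5 bears the methoxy group and C4 is the methylene end.

The product is `CO[C@@H:5]1[O:6][N:8](C)[C@@H:1](C(C)=O)[CH2:4]1`. Reading it against the starting materials gives the list of changes. C1-C4 forms and O6-C5 forms, so two new bonds close a five-membered ring. In the drawing, C1-N8 drops to a single bond, and C4-C5 drops to a single bond as well. The methoxy group ends up on the ring carbon next to the ring oxygen, and the acetyl group on the ring carbon next to nitrogen. The transition state that was located is the endo one, with the acetyl carbonyl group s-trans to the C1-N8 double bond.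

What is open, then? How high is the climb? Where on the way does the top lie? How many stages does the path have? And how do the two new contacts stand at the start and at the end of the stretch in which the bonds change?

Two conventions are needed to follow the numbers. On energies, barriers are counted from the complex of the two partners; unless something else is named they are given in electronic energy, in the gas phase, at B3LYP-D3(BJ)/def2-SVP. On bonding, the charges are IAO charges and the bond orders are of Wiberg's kind, in the IAO basis.

On the number of stages, the path has a single stage.

Now walk along it from the reactant end, with an eye on the two gaps that have to close, carbon to carbon and oxygen to carbon. 4% into the stretch of the path in which the bonds change, the electronic energy at B3LYP-D3(BJ)/def2-SVP in the gas phase stands at 5.4 kcal/mol above the complex of the two partners; C1-C4 is 2.65 Å long (bond order 0.07), O6-C5 is 2.53 Å long (0.07).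

The next thing to look for is the top of the hill. In the calculation the transition state lies at 45% of the stretch of the path in which the bonds change, and judged by how far the bond changes have come, the transition state is early. The height of that point is a barrier in electronic energy above the complex of the two partners at B3LYP-D3(BJ)/def2-SVP in the gas phase that comes to 14.8 kcal/mol. A single-point energy on the same geometry gives a barrier in electronic energy above the complex of the two partners at ωB97M-V/def2-TZVP//B3LYP-D3(BJ)/def2-SVP in the gas phase that comes to 17.1 kcal/mol.

Beyond the top, each new bond can be asked where it passes the midpoint of its own change. For the carbon-carbon bond, C1-C4 reaches half of its change at 50% of the stretch of the path in which the bonds change. For the carbon-oxygen bond, O6-C5 reaches half of its change at 59% of that stretch.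

What remains is the product end of the stretch, where the ring atoms are those of the isoxazolidine drawn above. The things to read there are again the two new bonds, their lengths and bond orders, and where the energy stands relative to the starting complex. 99% into the stretch of the path in which the bonds change, the electronic energy at B3LYP-D3(BJ)/def2-SVP in the gas phase stands at 18.4 kcal/mol below the complex of the two partners; C1-C4 is 1.58 Å long (bond order 0.94), O6-C5 is 1.54 Å long (0.86).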